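Notes to self on `CC(N)([C:9](N)=[O:4])[CH2:3][OH:7]>>CC(N)([CH:9](N)[OH:4])[CH:3]=[O:7]`. Start with what the drawing shows. The central carbon is quaternary: it bears a methyl group, an amino group, the primary amide carbon C9 and the hydroxymethyl carbon C3. C9 carries its own amino group and the carbonyl oxygen O4. C3 carries H3 and the hydroxyl oxygen O7, and O7 holds H7. So the alcohol end and the amide end are both attached to the same carbon.

Going from `CC(N)([CH2:3][OH:7])[C:9](N)=[O:4]` to `CC(N)([CH:3]=[O:7])[CH:9](N)[OH:4]`, both hydrogens change sides. C3-H3 breaks and C9-H3 forms. O7-H7 breaks and O4-H7 forms. C3-O7 rises to a double bond, which leaves an aldehyde on C3. C9-O4 drops to a single bond, which leaves C9 with a hydrogen, a hydroxyl group and an amino group. At the saddle point the reacting atoms form a ring of six atoms: C9, H3, C3, O7, H7 and O4.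

Bookkeeping before any energy: the level is B3LYP-D3(BJ)/def2-SVP in the gas phase and the energies are given in electronic energy, unless something else is named; a barrier is counted from the minimum at the reactant end of the path. The saddle point and the minima on both sides were optimised there; the other levels are single points on those structures.

Open questions. How high is the barrier for handing over both hydrogens? By how much does that number differ when the level is changed? What does the reaction energy come to at each level?

Shifts come ahead of the barriers, starting with the level that keeps the basis set. From the calculation, in electronic energy in the gas phase, the change from B3LYP-D3(BJ)/def2-SVP to B3LYP/def2-SVP//B3LYP-D3(BJ)/def2-SVP moves the barrier, counted from the minimum at the reactant end of the path, by 0.4 kcal/mol, which counts as about the same. Next, in electronic energy in the gas phase, the change from B3LYP-D3(BJ)/def2-SVP to M06-2X/def2-TZVP//B3LYP-D3(BJ)/def2-SVP raises the barrier, counted from the minimum at the reactant end of the path, by 3.6 kcal/mol. For the remaining level, in electronic energy in the gas phase, the change from B3LYP-D3(BJ)/def2-SVP to ωB97M-V/def2-TZVP//B3LYP-D3(BJ)/def2-SVP raises the barrier, counted from the minimum at the reactant end of the path, by 2.7 kcal/mol.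

Now the barriers themselves in that order: the barrier in electronic energy above the minimum at the reactant end of the path in the gas phase, always with the saddle point and the minima on both sides as optimised at B3LYP-D3(BJ)/def2-SVP, comes to 65.4 kcal/mol at B3LYP-D3(BJ)/def2-SVP, 65.9 kcal/mol at B3LYP/def2-SVP, 69.1 kcal/mol at M06-2X/def2-TZVP and 68.2 kcal/mol at ωB97M-V/def2-TZVP.

Reaction energies, same order of levels. The geometry's own level yields a 23.4 kcal/mol reaction energy in electronic energy between the minima at the two ends of the path at B3LYP-D3(BJ)/def2-SVP in the gas phase. The single point next to it has a 23.5 kcal/mol reaction energy in electronic energy between the minima at the two ends of the path at B3LYP/def2-SVP//B3LYP-D3(BJ)/def2-SVP in the gas phase. Then comes a 21.3 kcal/mol reaction energy in electronic energy between the minima at the two ends of the path at M06-2X/def2-TZVP//B3LYP-D3(BJ)/def2-SVP in the gas phase. The final entry is a 21.1 kcal/mol reaction energy in electronic energy between the minima at the two ends of the path at ωB97M-V/def2-TZVP//B3LYP-D3(BJ)/def2-SVP in the gas phase.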